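Notes to self, reading `C[N-:5][N+:9]#[C:8]C(F)(F)F.c1coc(C[C:2]#[CH:4])n1>>C[n:5]1[n:9][c:8](C(F)(F)F)[c:2](Cc2ncco2)[cH:4]1` for what has to be made and broken: C8-C2 is a new bond, joining the chain-end carbon of one reactant to the inner alkyne carbon of the other, and N5-C4 is a new bond, joining the chain-end nitrogen of that same reactant to the terminal alkyne carbon. Every atom of both reactants ends up in the product.

The step drawn here, read from left to right, is a 1,3-dipolar cycloaddition of a nitrile imine to an alkyne.

The nitrile imine is an open chain of N5, N9 and C8, with a formal minus charge on N5 and a formal plus charge on N9. A methyl group sits on N5 and a trifluoromethyl group sits on C8. N9 and C8 are joined by a triple bond as drawn. The other reactant is a terminal alkyne: C2 and C4 are joined by a triple bond as drawn, and C4 carries a hydrogen. C2 carries a methylene group, which links it to the ring carbon between oxygen and nitrogen of an oxazole. The product is one neutral molecule, a pyrazole, whose five-membered ring runs N5, N9, C8, C2, C4 and back to N5. On the product side, C8-N9 and C2-C4 are drawn as ring bonds of the pyrazole, with both triple bonds gone. N5 and N9 are uncharged on that side.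

Energies, geometries and harmonic frequencies alike come from B3LYP-D3(BJ)/def2-SVP, gas phase; in this class two molecules become one; a reaction energy here is the product side's energy less the reactant side's, taken between the separate, relaxed molecules of the two sides; free energies are for ideal gases at 298.15 K, each species at 1 atm. For this step the calculation gives a reaction energy of -117.9 kcal/mol in electronic energy and of -97.9 kcal/mol in free energy: its correction is +20.0 kcal/mol. Two molecules end as one, so free motion has turned into vibration: the entropy term alone comes to +15.7 kcal/mol; beside the entropy term stands +4.3 kcal/mol of zero-point energy and thermal enthalpy. Class aside, over 22,021 computed steps in which two molecules become one, none larger than 28 non-hydrogen atoms, +18.1 kcal/mol is the median correction, and from +16.1 kcal/mol to +19.7 kcal/mol lie four in five; for a similar step of a class not counted here: add 18.1 kcal/mol to its electronic reaction energy; margin 2.0 kcal/mol. That margin comes from the classes counted, most of them cycloadditions, and does not hold for every class: many steps that join two molecules add only about 15 kcal/mol. Narrowed to this class (384 counted steps) the median correction is +20.0 kcal/mol and four in five fall between +18.5 kcal/mol and +21.5 kcal/mol; this step lies inside that range. On a further step of the class the estimate of the reaction energy in free energy is its electronic reaction energy plus 20.0 kcal/mol, give or take 1.5 kcal/mol (how far that range reaches from its median); such a margin covers the correction alone and says nothing of how accurate either reaction energy is. On this step the coarser rule gives -99.8 kcal/mol against -97.9 kcal/mol computed: 1.9 kcal/mol apart, inside the coarser rule's margin of 2.0 kcal/mol. The class's rule on this step: -117.9 kcal/mol plus 20.0 kcal/mol gives -97.9 kcal/mol, which is the computed value to the tenth; here the class's rule comes nearer.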